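`CO[C:3]1=[CH:8][CH:1]=[CH:6][C@@H:4]1[SiH3:5]>>CO[C:3]1([SiH3:5])[CH:8]=[CH:1][CH:6]=[CH:4]1`

`F[C:3]1=[CH:8][CH:1]=[CH:6][C@H:4]1[SiH3:5]>>F[C:3]1([SiH3:5])[CH:8]=[CH:1][CH:6]=[CH:4]1`

One class holds both reactions shown: taken from left to right as drawn, either one is a [1,5]-sigmatropic shift of a silyl group around a cyclopentadiene ring.

A single change separates the two structures: the methoxy group on C3 of the methoxy member is a fluorine atom on C3 of the fluoro member. On the left-hand side of each reaction stands a cyclopentadiene ring of five carbons, C3, C8, C1, C6 and C4, with a silyl group and a hydrogen atom on C4, the ring atom next to C3. On the right-hand side the silyl group stands on C3 beside the changed group, and C4 carries its hydrogen atom alone. The right-hand side has the Si5-C3 bond, absent on the left-hand side; the Si5-C4 bond is gone. C3-C8 and C1-C6 drop to single bonds, and C4-C6 and C8-C1 rise to double bonds. The changed group stands, on both sides, on an atom whose bonds change.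

Two reaction energies within 1.0 kcal/mol of each other are too close to call; otherwise the more negative one is named as the lower; structures are not part of the comparison: reactants and products are those of B3LYP-D3(BJ)/def2-SVP, and so are the harmonic frequencies; the level B3LYP-D3(BJ)/def2-SVP and the gas phase are common to the four reaction energies; for both members the reaction energy is taken between the reactant and the product, each at its lowest located minimum, right-hand side less left-hand side; each free energy is that of ideal gases at 1 atm and 298.15 K.

The reaction energies in electronic energy are 14.8 kcal/mol (the methoxy member) and 9.3 kcal/mol (the fluoro member); the difference comes to 5.5 kcal/mol, and the lower value belongs to the fluoro member.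

In free energy, 14.6 kcal/mol is computed as the reaction energy of the methoxy member, 9.3 kcal/mol as that of the fluoro member: a difference of 5.3 kcal/mol, and the fluoro member lies lower.

On paper, the fluoro member's reaction forwards and the methoxy member's backwards add up to an exchange, whose energy is the fluoro member's reaction energy less the methoxy member's.

The methoxy member's reaction energy shifts by -0.2 kcal/mol between electronic energy and free energy; the fluoro member's shifts by 0.0 kcal/mol; that takes the difference from -5.5 kcal/mol to -5.3 kcal/mol: a change of 0.2 kcal/mol.

Within the class (127 counted pairs from 106 reactions), by size, reaction energies shift by 0.3 kcal/mol in the median and differences change by 0.4 kcal/mol; eight in ten differences change by no more than 0.7 kcal/mol; of 108 pairs with a lower member in electronic energy, that member is still the lower in free energy in 98, the other one in none, and the call is too close in 10; this pair was itself counted.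

In the case of one more pair from this class, take the difference in free energy to be its value in electronic energy: within 0.7 kcal/mol of that value eight times out of ten; the lower member stays the lower in 98 of 108 pairs that can be ranked; single reaction energies are shifted no more than differences in this class: 0.3 kcal/mol against 0.4 kcal/mol in the median; whether the harmonic treatment is right in itself, these counts do not say.

This pair: a change of 0.2 kcal/mol in the difference, within the 0.7 kcal/mol that covers eight pairs in ten; and the fluoro member keeps the lower reaction energy from electronic energy to free energy.

How often such an estimate holds was counted on some computed cases of the class; for further cases it may hold less often.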